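A: The forecaster reasoned from `c1cc(ccc1-c1cc2ccccc2nc1/[CH:9]=[CH:6]/[C:5](c1c(OC)cccc1OC)=O)OC.C([S-:3])CO>>c1cc(ccc1-c1cc2c(nc1[C@H:9]([S:3]CCO)/[CH:6]=[C:5](\[O-])c1c(cccc1OC)OC)cccc2)OC` that a soft sulfur anion should attack C9. The drawing shows a conjugate addition of a thiolate to an unsaturated carbonyl compound.

B: What did it have to go on?

A: The forecaster saw the drawings, the changing bonds, the method and the questions, but no number.

B: What did it make of C9?

A: It reasoned that C9 should be a good electrophile. The quinoline ring was thought to pull density from the alkene and help stabilise the developing charge. The forecaster expected the two ortho methoxy groups to twist their ring out of the carbonyl plane and leave the ketone a strong acceptor.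

B: What should push the other way?

A: The forecaster reasoned that the thiolate would be a well-stabilised anion in the gas phase. It also expected contacts with the substrate to bind the thiolate. Part of that binding should be given up at the saddle point. C9 should lose its conjugation with the quinoline there too. The forecaster concluded that a real barrier would remain.

B: And the forming bond?

A: The forecaster expected a long C9-S3 bond at the saddle point because it judged sulfur large and the step close to thermoneutral or mildly downhill.

B: Now to the calculation. What stands behind its numbers?

A: The energies and coordinates stem from OrbMol v2 (a neural network potential). The potential aims to copy ωB97M-V with def2-TZVPD. Geometries and energies both carry a correction from a small network taught on related steps at the potential's target DFT level. Values are gas-phase electronic energy, counted from the complex of the two partners.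

B: How high is the climb?

A: The step has a 2.1 kcal/mol barrier. The blind forecast of 7.0 kcal/mol for the barrier was 4.9 kcal/mol too high. Just one starting arrangement and conformer of the partners was followed.

B: And the balance across the step?

A: Here the computation finds a reaction energy that comes to -0.7 kcal/mol between the two end minima.

B: What does the transition state look like?

A: GFN2-xTB yielded charges and Wiberg bond orders. The saddle point has a bond order of 0.30 for C9-S3 in the transition structure, a bond order of 1.49 for C9-C6 and a bond order of 1.20 for C6-C5.

B: How is the charge shared between the partners there?

A: The substrate has taken up electron density at the saddle point, and the hydroxyethanethiolate has given up electron density at the saddle point.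

B: What about the distance between sulfur and carbon?

A: The computed structures have C9-S3 of length 1.93 Å at the end of the path and C9-S3 measuring 2.46 Å in the transition structure. The guess of 2.45 Å for C9-S3 turned out 0.01 Å too short. The drawing leaves out a hydrogen bond from a hydroxyl hydrogen to a ring nitrogen, present at the saddle point and at the end. A hydrogen bond that is not drawn joins a hydroxyl hydrogen of the hydroxyethanethiolate to S3 at the start. In one direction, forward or back, the barrier is near the error of the method. The saddle point lies below the separated partners.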